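Which bonds have to be made and broken in `CC(C)[C:4](=[O:8])[CH:6]=[C:5]=[O:7].C[C:1]#[CH:9]>>CC(C)[c:4]1[o:8][c:1](C)[cH:9][c:5](=[O:7])[cH:6]1`?

As drawn, from left to right, this step is a [4+2] cycloaddition of an alpha-oxoketene with an alkyne to a 4H-pyran-4-one.

The bonds to make are O8-C1 and C5-C9, and no pair of bonded atoms comes apart completely. Take the left side of the arrow. The alpha-oxoketene `CC(C)[C:4](=[O:8])[CH:6]=[C:5]=[O:7]` carries an isopropyl group on C4, a carbonyl carbon double-bonded to O8. A single bond joins C4 to C6, which bears one hydrogen, and C6 is double-bonded to the ketene carbon C5, which has O7 as its other double-bonded partner. The alkyne `C[C:1]#[CH:9]` is propyne: C1 bears the methyl group, C9 bears the hydrogen, and C1-C9 is the triple bond.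

On the right of the arrow stands the product `CC(C)[c:4]1[o:8][c:1](C)[cH:9][c:5](=[O:7])[cH:6]1`. O8-C1 is a new bond, and C5-C9 closes a six-membered ring with the atoms O8, C1, C9, C5, C6 and C4 in that sequence. O8-C4 drops to a single bond, and O8 is now the ring oxygen. C4-C6 rises to a double bond, and C6-C5 drops to a single bond. C1-C9 is a double bond here. The methyl group on C1 and the isopropyl group on C4 stand on the two ring carbons bonded to O8, and C5, the ring carbonyl carbon, is bonded to C6 and C9, which each bear one hydrogen.

All energies are electronic energies in the gas phase; a reaction energy is the difference between the separate, relaxed molecules of the two sides; only the level of the energy changes: the geometries are those of B3LYP-D3(BJ)/def2-SVP.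

This step's reaction energy is -64.1 kcal/mol at B3LYP-D3(BJ)/def2-SVP and -56.5 kcal/mol at B3LYP-D3(BJ)/def2-TZVP; the shift is +7.6 kcal/mol.

In this class, with 277 steps counted, the same change of level shifts the reaction energy by +7.7 kcal/mol in the median, by +7.0 kcal/mol to +8.8 kcal/mol in eight of ten; among those counted, this step lies inside that span.

Given a further step of the class, the class's rule gives its reaction energy at B3LYP-D3(BJ)/def2-TZVP as the one at B3LYP-D3(BJ)/def2-SVP plus 7.7 kcal/mol, allowing 1.1 kcal/mol (how far the span above reaches from its median); such a margin covers the move from one level to the other and says nothing of the error left at the second.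

This step by the rule: -64.1 kcal/mol plus 7.7 kcal/mol comes to -56.4 kcal/mol, where B3LYP-D3(BJ)/def2-TZVP gives -56.5 kcal/mol, 0.1 kcal/mol away, inside the margin.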